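`Clc1ccc(/[CH:7]=[S+:2]/[O-:5])cc1.Cl[C:1]#[CH:6]>>Clc1ccc([C@H:7]2[S:2][O:5][CH:6]=[C:1]2Cl)cc1`

`Clc1ccc(/[CH:7]=[S+:2]/[O-:5])cc1.Br[C:1]#[CH:6]>>Clc1ccc([C@@H:7]2[S:2][O:5][CH:6]=[C:1]2Br)cc1`

The two reactions drawn here belong to one class: read from left to right, each is a 1,3-dipolar cycloaddition of a sulfine (a thiocarbonyl oxide) to an alkyne.

In the chloro member and the bromo member alike, the sulfine is one and the same molecule: C7, which bears a hydrogen and a benzene ring with a chlorine atom para to it, is double-bonded to S2, and S2, with a positive formal charge, is singly bonded to O5, with a negative formal charge. That ring chlorine lies outside the reacting atoms. The alkyne partner in each is a terminal one, with C1 triply bonded to C6 and a hydrogen on C6. Two bonds form, C7-C1 and O5-C6, and no bond breaks as drawn. C7-S2 drops to a single bond, and C1-C6 drops to a double bond. S2 and O5 stay joined, and their formal charges are gone from the drawn products. The one group changed from one member to the other stands on C1: a chlorine atom in the chloro member, a bromine atom in the bromo member. C1 is an atom that gains a bond, and the group sits directly on it. Each product is a neutral five-membered ring of C7, S2, O5, C6 and C1, with the halogen still on C1, the hydrogen on C6 and the chlorinated benzene ring on C7.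

At 1.0 kcal/mol or less a gap counts as too close to call; the zero of both barriers is the separated molecules; the kind of energy and the level stay the same throughout: electronic energy, at B3LYP-D3(BJ)/def2-SVP; the geometries come from the gas phase for both media. The chloro member's barrier stands at 9.9 kcal/mol and the bromo member's at 8.8 kcal/mol in the gas phase; between the two lies a gap of 1.1 kcal/mol, the bromo member being the lower. In a conductor-like polarizable continuum model of toluene the barrier is 11.4 kcal/mol for the chloro member and 10.4 kcal/mol for the bromo member; with 1.0 kcal/mol between the two, the barriers are too close to call. From the gas phase to the conductor-like model of toluene the chloro member's barrier moves by +1.5 kcal/mol and the bromo member's by +1.6 kcal/mol; the gap between the two, counted as the bromo member's barrier less the chloro member's, changes from -1.1 kcal/mol to -1.0 kcal/mol, by 0.1 kcal/mol. Among 562 counted pairs that 457 reactions of the class form, the median size of a barrier's move is 1.6 kcal/mol, that of a gap's move 0.2 kcal/mol; 0.5 kcal/mol or less is the move of eight gaps in ten; of the 276 pairs whose gap is called in the gas phase, the order in the conductor-like model of toluene is the same in 243, the reverse in none and too close to call in 33; this pair is among those counted. For a further pair of this class, the estimate of the gap in the conductor-like model of toluene is the gap in the gas phase, to within 0.5 kcal/mol in eight cases of ten; a single barrier is another matter: its median move, 1.6 kcal/mol, is at least twice the gap's, 0.2 kcal/mol; these numbers leave aside how near the continuum model comes to the truth. For this pair the gap's move is 0.1 kcal/mol: within the 0.5 kcal/mol that covers eight cases of ten; the pair's order, called in the gas phase, comes too close to call in the conductor-like model of toluene.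

How often such an estimate holds was counted on some computed cases of the class; for further cases it may hold less often.

Oxidised sulfur needs a larger basis than def2-SVP. Outside that comparison, on the same geometries, the more reliable ωB97M-V/def2-TZVP gives gas-phase barriers of 19.7 kcal/mol for the chloro member and 18.6 kcal/mol for the bromo member.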